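Notes to self on the four-membered lactam `C[C@H:6]1[CH2:3][C:4](=O)[N:5]1C` falling apart. The forecaster could see the drawn structures, the list of bonds that change, the method and the medium. It saw no energy, no length and no bond order from the calculation.

What the drawing alone says. The reactant is a ring of four atoms: N5, C4, C3 and C6. N5 carries a methyl group, C6 carries a methyl group, and C4 carries the carbonyl oxygen. The whole step is `C[N:5]1[C:4](=O)[CH2:3][C@@H:6]1C>>C/[N:5]=[CH:6]/C.O=[C:4]=[CH2:3]`. C6-C3 breaks and N5-C4 breaks, and no new bond forms. The ring atoms leave in pairs: N5 and C6 go into `C/[CH:6]=[N:5]/C`, C4 and C3 go into `[CH2:3]=[C:4]=O`. C6-N5 rises to a double bond, and C3-C4 rises to a double bond.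

Now the forecast, condensed. The forecaster reasoned that the lone pair on N5 would push into the developing double bond to C6 while the carbonyl oxygen would take up charge. It expected C6-C3 to stretch a long way, since that bond was thought to have no such support. The forecaster pictured positive character on N5 and C6, and it thought that both methyl groups would stabilise it. N5-C4 was expected to be only moderately lengthened at the transition state. The forecaster judged the step to be endothermic, so it expected a late transition state. For the barrier, it argued that opening the small ring should pull down what would otherwise be a very high cost of breaking two bonds at once.

On to the computed geometry, starting with the carbon-carbon bond. The optimised reactant has C6-C3 at 1.56 Å at the reactant end of the path, and the saddle point has C6-C3 at 2.52 Å at the transition state. The forecast of 2.20 Å for C6-C3 was 0.32 Å too short.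

Next the amide bond. It starts as N5-C4 at 1.37 Å at the reactant end of the path and stands as N5-C4 at 1.67 Å at the transition state. For this length, the forecast of 1.75 Å for N5-C4 was 0.08 Å too long, which counts as a hit.

The saddle point itself is a ring of the four reacting atoms, with a single imaginary frequency of 567i cm-1. Within that mode, of the stretching of the two breaking bonds in the imaginary mode, C6-C3 makes up 41%, and of the stretching of the two breaking bonds in the imaginary mode, N5-C4 makes up 59%.

How far have the bonds come? A convention is needed here: the charges are IAO charges and the bond orders are of Wiberg's kind, in the IAO basis, at B3LYP-D3(BJ)/def2-SVP. The two breaking bonds show a C6-C3 bond order of 0.27 at the transition state and an N5-C4 bond order of 0.63. The other two ring bonds show a C3-C4 bond order of 1.39 and a C6-N5 bond order of 1.34. As progress, C6-C3 has covered 73% of the way to its product bond order, while N5-C4 has covered 48% of the way to its product bond order. On average the two breaking bonds stand at 60% of their change in bond order. Concerning where the saddle point lies along the path: the blind forecast that the transition state would be late holds: the saddle point is late.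

Energies come at the end, and they need their convention too: unless something else is named, an energy here is an electronic energy at ωB97M-V/def2-TZVP on geometries from B3LYP-D3(BJ)/def2-SVP in the gas phase, and a barrier is counted from the minimum at the reactant end of the path. Between the two ends the calculation gives a reaction energy of 33.0 kcal/mol in electronic energy between the minima at the two ends of the path at ωB97M-V/def2-TZVP//B3LYP-D3(BJ)/def2-SVP in the gas phase. The climb to the saddle point is a barrier in electronic energy above the minimum at the reactant end of the path at ωB97M-V/def2-TZVP//B3LYP-D3(BJ)/def2-SVP in the gas phase that comes to 74.2 kcal/mol. Against that number, the blind forecast of 43.0 kcal/mol for the barrier in electronic energy above the minimum at the reactant end of the path at ωB97M-V/def2-TZVP//B3LYP-D3(BJ)/def2-SVP in the gas phase was 31.2 kcal/mol too low.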